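`C[C@:8]1(c2ccc(C#N)cc2)[CH:6]=[CH:9][O:1]1`

O1-C8 breaks. In the same step O1-C9 rises to a double bond, C6-C8 rises to a double bond, and C9-C6 drops to a single bond. The reaction is `C[C@:8]1(c2ccc(C#N)cc2)[CH:6]=[CH:9][O:1]1>>C/[C:8](c1ccc(C#N)cc1)=[CH:6]/[CH:9]=[O:1]`, an isomerisation in which no atom enters or leaves.

The reactant, `C[C@:8]1(c2ccc(C#N)cc2)[CH:6]=[CH:9][O:1]1`, is a neutral four-membered ring that holds one oxygen and three carbons. Going round the ring, the oxygen O1 is bonded to C9; C9 carries one hydrogen and is doubly bonded to C6; C6 carries one hydrogen and is bonded to C8; and C8 is bonded back to O1. C8 is the one saturated carbon of the ring and a stereocentre. Besides its two ring neighbours it carries a methyl group and an aryl group, and this aryl group is a benzene ring with a cyano group para to its link to C8. C6 and C9 carry hydrogen as their only substituent, and O1 carries none.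

The product, `C/[C:8](c1ccc(C#N)cc1)=[CH:6]/[CH:9]=[O:1]`, is an open-chain unsaturated aldehyde whose backbone runs O1, C9, C6, C8. C9 is the aldehyde carbon, with O1 as its carbonyl oxygen and with the hydrogen that it carried in the ring. C6 keeps its hydrogen and stands between the aldehyde carbon and C8. C8 is now a double-bonded carbon and no longer a stereocentre, and it still holds the methyl group and the aryl group. The double bond at C8 is stereogenic: as drawn, the aryl group stands on the same side of it as C9, and the methyl group on the opposite side. The cyano group stays in its para position on the benzene ring.

30 reactions that we have computed ourselves make up a card of this reaction's class: each, as drawn, a four-electron ring opening of a 2H-oxete, each with a path that joins its two ends; all of them are computed here along the path that forms the new stereogenic double bond in the (Z) form, and have an aryl or hetaryl group as their varied group. At ωB97M-V/def2-TZVP//B3LYP-D3(BJ)/def2-SVP in the gas phase, all energies are electronic; a barrier counts from the minimum at the reactant end of the path. Eight of ten barriers of the card lie between 26.4 kcal/mol and 31.3 kcal/mol; the median is 29.4 kcal/mol. How far such an estimate carries, the members show: left out in turn and given the median of the others, they are missed by 1.8 kcal/mol on the mean; for 53% of them the estimate lies within two kcal/mol. Left out in its turn, this reaction is given 29.5 kcal/mol. Computed for this reaction itself, the barrier is 26.8 kcal/mol. This barrier lies inside the span in which eight of ten of the card's barriers lie. The estimate missed by 2.7 kcal/mol, too high; that is larger than the card's mean error of 1.8 kcal/mol. At the saddle point, O1-C8 measures 2.04 Å to 2.08 Å in eight of ten of the card's reactions, 2.06 Å by the card's estimate and 2.06 Å in the calculation. The saddle point is central, judged by how far the bond changes have come.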